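How does this bridged compound lose its nitrogen, and how high is the climb on the way?

Good question; let us begin with the drawing: `C[C@@]1(C=O)C[C@H:4]2[CH:7]=[CH:8][C@@H:2]1[N:9]=[N:1]2>>C[C@@]1(C=O)C[CH:4]=[CH:7][CH:8]=[CH:2]1.[N:1]#[N:9]`. C2 carries the bridge nitrogen N9, and next to C2 stands the quaternary carbon with the methyl and aldehyde groups. C4 carries the other bridge nitrogen, N1, and has a methylene group as its neighbour. C7 and C8 are joined by a double bond, and N1 and N9 are joined by another. As drawn, two bonds break: C4-N1 and N9-C2. N1-N9 rises to a triple bond in dinitrogen. In the six-membered ring that stays behind, C4-C7 rises to a double bond, C2-C8 rises to a double bond, and C8-C7 drops to a single bond.

As drawn, from left to right, this step is a retro-Diels-Alder loss of dinitrogen from the bridged adduct of an azine and an alkene or allene.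

From these structures one would expect the two carbon-nitrogen bonds to lengthen in step, since they should be equivalent by symmetry in the parent skeleton. The forecaster reasoned that the substituents near C2 would add only a slight asymmetry. One continuous stage should then carry the reaction over a single transition state, with no intermediate. The forecaster argued that so exothermic a loss of dinitrogen would reach its transition state early. The forecaster judged that the forming triple bond would make the extrusion easy; it guessed a barrier height on that ground.

Now for the path, and two conventions come with it. Energies are given in electronic energy at B3LYP-D3(BJ)/def2-SVP in the gas phase and a barrier is counted from the minimum at the reactant end of the path, unless something else is named. Also, by bond order is meant the Wiberg bond order in the IAO basis, by charge the IAO charge.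

The bonds to watch are C4-N1 and N9-C2: 1% into the stretch of the path in which the bonds change, the electronic energy at B3LYP-D3(BJ)/def2-SVP in the gas phase stands at 1.2 kcal/mol above the minimum at the reactant end of the path; C4-N1 is 1.57 Å long (bond order 0.88), N9-C2 is 1.59 Å long (0.87).

Where does the transition state lie on this stretch? The transition state comes at 25% of the stretch of the path in which the bonds change. The blind forecast that the transition state would be early holds: the two breaking bonds have made 36% of their change in bond order at the transition state, on average: by that measure (under 40% early, over 60% late) it is early; where it lies on the way, in per cent of the stretch, is another measure.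

How high is that saddle point? The calculation gives a barrier of 9.8 kcal/mol at ωB97M-V/def2-TZVP//B3LYP-D3(BJ)/def2-SVP in the gas phase, in electronic energy, above the minimum at the reactant end of the path. The path's own figure is a barrier of 6.5 kcal/mol at B3LYP-D3(BJ)/def2-SVP in the gas phase, in electronic energy, above the minimum at the reactant end of the path. The blind forecast of 26.0 kcal/mol for the barrier in electronic energy above the minimum at the reactant end of the path at B3LYP-D3(BJ)/def2-SVP in the gas phase proved 19.5 kcal/mol too high.

Do the two carbon-nitrogen bonds change together or one after the other? The blind forecast that the two bonds would change together along the path holds: along the path N9-C2 and C4-N1 change together. As for the profile, the forecast that the path would run in one stage holds: along the path the bonds change in one stage.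

Now look again at C4-N1 and N9-C2: 76% into the stretch of the path in which the bonds change, the electronic energy at B3LYP-D3(BJ)/def2-SVP in the gas phase stands at 17.0 kcal/mol below the minimum at the reactant end of the path; C4-N1 is 2.33 Å long (bond order 0.10), N9-C2 is 2.32 Å long (0.10).

At 76% of that stretch the path is not yet at its end: the energy there lies 20.8 kcal/mol above the minimum at the product end of the path. The step comes out with a reaction energy of -37.8 kcal/mol at B3LYP-D3(BJ)/def2-SVP in the gas phase, in electronic energy, between the minima at the two ends of the path.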